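Here is the structure for today: `O=C(c1[c:4]([CH:8]2CC2)[n:2]([n:9]c1)-[c:7]1[c:6]2[cH:1]n[nH]c2cc[cH:5]1)N/C(=N/[H])N`. The energies and geometries come from OrbMol v2 (a neural network potential). Start at the acylguanidine end, where the guanidine carbon holds an imine nitrogen and an amino group, and follow the amide nitrogen along to the carbonyl. That carbonyl sits on a pyrazole carbon, and the pyrazole carbon next door, C4, carries a cyclopropyl ring whose methine hydrogen is H8. From C4 step to N2, the pyrazole nitrogen joined to C7 in the benzene ring of an indazole. That N2-C7 bond is the moving part. What happens here is a turn about the bond linking two aromatic rings, through the plane. Next to the axis, C4 bears a branched alkyl carbon, N9 is bare, C6 belongs to a fused ring and C5 bears a hydrogen. Keep two labels handy for later: H5 sits on C5, and H1 sits on the carbon of the indazole's azole ring that is bonded to C6. Going through the plane brings C4 past C5 and N9 past C6.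

The forecaster weighed the neighbours of the axis. The cyclopropyl on C4 counted as the bulky group, while N9 offered only a lone pair and cost almost nothing; on the aryl side C5 held just H5, and H1 acted as a peri hydrogen, splayed away somewhat by the fused ring. The forecaster took the motion to run through the easier flat form, with the cyclopropyl meeting H5 and the lone pair facing H1 for a weak attractive contact, and judged the other flat form considerably worse. At the start the rings were expected to sit strongly twisted, since the cyclopropyl blocked coplanarity and only modest conjugation pulled against it. The acylguanidine on the far side of C4 seemed to pin the cyclopropyl, probably with H8 turned towards the aryl side, leaving it little room to dodge, though some bending at N2 could ease the strain. The flat form thus looked set to pay for an H8 to H5 clash or a cyclopropyl rotation, and to win back some conjugation and the N9 to H1 contact. That balance pointed the forecaster to a moderate barrier.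

Now for what the calculation found, with geometry ahead of energy. Before the turn the twist of one ring against the other is about 45°, at the saddle point 6°, after the turn about 50°. For the twist at the start the forecast was 66°, about 21° too wide. At the saddle point the dihedral angle C4-N2-C7-C6 comes to -172°. At the saddle point the angle C4-N2-C7 comes to 131°; it is 128° before the turn and 128° after the turn. N2-C7 stays at 1.42 Å throughout. Next, the contacts around the turn. Where C4 passes C5, the nearest approach is H8···H5 at 2.18 Å. At the transition state, where N9 meets C6, N9···H1 is down to 2.40 Å. Energy comes last. Barriers start from the starting minimum, in gas-phase electronic energy. The forward step takes a climb of 3.3 kcal/mol to the saddle point. One starting conformer lies behind the barrier. For the barrier the guess stood at 7.5 kcal/mol, 4.2 kcal/mol too high. The second minimum sits 1.3 kcal/mol above the first. Leaving that minimum takes 2.0 kcal/mol for the reverse step. The potential was fitted to ωB97M-V with def2-TZVPD. One last note for the file. The passage with C4 facing C6 was not computed.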